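`C/[CH:7]=[CH:3]\Br.Fc1c(F)c(F)c([C:9](=[O:2])[O:8][OH:5])c(F)c1F>>C[C@H:7]1[C@@H:3](Br)[O:5]1.Fc1c(F)c(F)c([C:9]([OH:2])=[O:8])c(F)c1F`

`C/[CH:7]=[CH:3]\Br.Fc1cc(F)cc([C:9](=[O:2])[O:8][OH:5])c1>>C[C@@H:7]1[C@H:3](Br)[O:5]1.Fc1cc(F)cc([C:9]([OH:2])=[O:8])c1`

As drawn, from left to right, either reaction is an epoxidation of an alkene by a peracid (the Prilezhaev reaction).

Both reactions start from the same alkene: C7, which carries the methyl group, is double-bonded to C3, which carries the bromine atom. Both use a peroxy acid in which C9 bears a double-bonded O2 and a single-bonded O8; O8 continues to O5, and O5 ends in H5. The bond changes are common to the two reactions. C7-O5 and C3-O5 form, which closes a three-membered ring on O5, and H5-O2 forms; O5-H5 and O5-O8 break. C7-C3 drops to a single bond, C9-O2 drops to a single bond, and O8-C9 rises to a double bond.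

The one group that is changed is the aryl ring on C9. In the pentafluorophenyl member, all five ring carbons other than the one bonded to C9 carry fluorine. In the 3,5-difluorophenyl member, the two meta carbons carry fluorine, while the two ortho carbons and the para carbon carry hydrogen. No bond at C9 forms or breaks. The ring is attached directly to that atom, and C9 and O8 lie between the ring and O5.

Each member gives an epoxide, with the methyl group on C7 and the bromine atom on C3, and the two epoxides are drawn as mirror images, but the hand drawn is arbitrary: each member gives both enantiomers. The second product of each member is a carboxylic acid that keeps its aryl ring, with O8 double-bonded to C9 and the former H5 on O2.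

Either member's barrier starts from the separated molecules; the numbers compared are barriers at B3LYP-D3(BJ)/def2-SVP in the gas phase; which barrier is the lower is said only for gaps over 1.0 kcal/mol; the geometries come from B3LYP-D3(BJ)/def2-SVP for both kinds of energy, the harmonic frequencies from the same level; the free energies are for 298.15 K, each molecule taken as an ideal gas at 1 atm; the free energy, unlike the electronic energy, counts that two separate molecules give up free motion to reach one saddle point. For the pentafluorophenyl member the barrier in electronic energy is 11.6 kcal/mol, for the 3,5-difluorophenyl member it is 12.8 kcal/mol, a gap of 1.2 kcal/mol with the pentafluorophenyl member as the lower. In free energy the barrier is 22.5 kcal/mol for the pentafluorophenyl member and 24.2 kcal/mol for the 3,5-difluorophenyl member; the pentafluorophenyl member's is the lower by 1.7 kcal/mol. With the change of the kind of energy the pentafluorophenyl member's barrier moves by +10.9 kcal/mol and the 3,5-difluorophenyl member's by +11.4 kcal/mol; the gap, the 3,5-difluorophenyl member's barrier less the pentafluorophenyl member's, goes from +1.2 kcal/mol to +1.7 kcal/mol: a move of 0.5 kcal/mol. Taking the counted pairs of the class together, 551 pairs of 404 reactions, a barrier's move has a median size of 10.9 kcal/mol, a gap's move one of 0.3 kcal/mol, and eight of ten gaps move by no more than 0.8 kcal/mol; the order that is called in electronic energy, in 390 pairs, stands in free energy in 361, is turned round in none and is too close to call in 29; this pair is among those counted. For a further pair of this class, the gap in free energy is estimated as the gap in electronic energy, plus or minus 0.8 kcal/mol in eight cases of ten; the barriers themselves move at least twice as far: 10.9 kcal/mol in the median against 0.3 kcal/mol; these numbers are on the change of the kind of energy alone, not on how true the harmonic treatment is. The gap of this pair moves by 0.5 kcal/mol, which lies within the 0.8 kcal/mol that covers eight cases of ten; and the order stands: the lower barrier is the pentafluorophenyl member's in electronic energy and in free energy.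

How often such an estimate holds was counted on some computed cases of the class; for further cases it may hold less often.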